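The bonds to be made and broken are read from the labels of `CC(C)(C)O[C:5]1=[CH:1][C:4](=O)[C@@H:3]1C#N>>CC(C)(C)O/[C:5]([CH:1]=[C:4]=O)=[CH:3]\C#N`. C4-C3 breaks, and the four-membered ring of the reactant opens. C4-C1 rises to a double bond, which places C4 in a ketene unit with its oxygen. C5-C3 rises to a double bond as well, and C1-C5 drops to a single bond. All four changes lie among the ring atoms C1, C3, C4 and C5. The tert-butoxy group stays on C5 and the cyano group stays on C3.

As drawn, from left to right, this step is an electrocyclic ring opening of a cyclobutenone to a vinylketene.

The saddle point and the minima on both sides were optimised at B3LYP-D3(BJ)/def2-SVP in the gas phase, and every other level here is a single point on those geometries. How high is the barrier to this opening at the level of the geometry? What does each other level do to that number? What is the energy between the two ends of the path? Throughout, barriers are counted from the minimum at the reactant end of the path; unless something else is named they are given in electronic energy, in the gas phase, at B3LYP-D3(BJ)/def2-SVP.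

The shifts come first. The dispersion term opens the series. At B3LYP-D3(BJ)/def2-SVP, in electronic energy, the D3(BJ) dispersion term moves the barrier, counted from the minimum at the reactant end of the path, by 0.8 kcal/mol, which counts as about the same. A change of basis set alone comes next, in two levels. Set against B3LYP-D3(BJ)/def2-SVP, B3LYP-D3(BJ)/6-31G(d)//B3LYP-D3(BJ)/def2-SVP moves the barrier, counted from the minimum at the reactant end of the path, by 0.2 kcal/mol, which counts as about the same, both in electronic energy in the gas phase. The second of these two levels brings another basis set. Set against B3LYP-D3(BJ)/def2-SVP, B3LYP-D3(BJ)/def2-TZVP//B3LYP-D3(BJ)/def2-SVP lowers the barrier, counted from the minimum at the reactant end of the path, by 1.2 kcal/mol, both in electronic energy in the gas phase. The remaining two levels put other functionals on that last basis set. Set against B3LYP-D3(BJ)/def2-SVP, ωB97M-V/def2-TZVP//B3LYP-D3(BJ)/def2-SVP raises the barrier, counted from the minimum at the reactant end of the path, by 4.2 kcal/mol, both in electronic energy in the gas phase. The final level of the series is the second of these functionals. Set against B3LYP-D3(BJ)/def2-SVP, ωB97X-D/def2-TZVP//B3LYP-D3(BJ)/def2-SVP raises the barrier, counted from the minimum at the reactant end of the path, by 4.5 kcal/mol, both in electronic energy in the gas phase.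

Now the barriers themselves, in the same order of levels, headed by the level of the geometry. The barrier in electronic energy above the minimum at the reactant end of the path in the gas phase, always with the saddle point and the minima on both sides as optimised at B3LYP-D3(BJ)/def2-SVP, comes to 16.5 kcal/mol at B3LYP-D3(BJ)/def2-SVP, 17.2 kcal/mol at B3LYP/def2-SVP, 16.6 kcal/mol at B3LYP-D3(BJ)/6-31G(d), 15.3 kcal/mol at B3LYP-D3(BJ)/def2-TZVP, 20.6 kcal/mol at ωB97M-V/def2-TZVP and 21.0 kcal/mol at ωB97X-D/def2-TZVP.

The reaction energies remain, taken in the same order. The two ends of the path are a closed ring and an open chain. The step opens the series with a reaction energy in electronic energy between the minima at the two ends of the path at B3LYP-D3(BJ)/def2-SVP in the gas phase that comes to -1.0 kcal/mol. The level free of the dispersion term has a reaction energy in electronic energy between the minima at the two ends of the path at B3LYP/def2-SVP//B3LYP-D3(BJ)/def2-SVP in the gas phase that comes to 0.5 kcal/mol. The first of the other two basis sets has a reaction energy in electronic energy between the minima at the two ends of the path at B3LYP-D3(BJ)/6-31G(d)//B3LYP-D3(BJ)/def2-SVP in the gas phase that comes to -0.3 kcal/mol. The second has a reaction energy in electronic energy between the minima at the two ends of the path at B3LYP-D3(BJ)/def2-TZVP//B3LYP-D3(BJ)/def2-SVP in the gas phase that comes to -2.5 kcal/mol. The first of the remaining functionals has a reaction energy in electronic energy between the minima at the two ends of the path at ωB97M-V/def2-TZVP//B3LYP-D3(BJ)/def2-SVP in the gas phase that comes to 2.0 kcal/mol. The last level closes the series with a reaction energy in electronic energy between the minima at the two ends of the path at ωB97X-D/def2-TZVP//B3LYP-D3(BJ)/def2-SVP in the gas phase that comes to 2.4 kcal/mol.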